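Notes to self, groups on the reacting atoms to start. In the reactant `[CH2:9]=[CH:8][CH2:6][B-:3](F)(F)[N+:4](CC#N)=[C:7](C)C` the imine carbon C7 bears two methyl groups, and its nitrogen N4 bears a cyanomethyl group. Boron B3, bonded to N4, bears two fluorines and an allyl chain, attached through its methylene end C6, with C8 in the middle and the terminal alkene carbon C9 at the other end. As drawn, N4 carries a formal plus charge and B3 a formal minus charge. The whole step: `C[C:7](C)=[N+:4](CC#N)[B-:3](F)(F)[CH2:6][CH:8]=[CH2:9]>>C[C:7](C)([CH2:9][CH:8]=[CH2:6])[N:4](CC#N)[B:3](F)F`. The step drawn here, read from left to right, is a transfer of the allyl group from boron to the imine carbon within the adduct of an allylborane with an imine, over a ring of six, giving an aminoborane. C9-C7 is the new bond, joining the terminal alkene carbon to the imine carbon, and C6-B3 breaks. Along the chain, C9-C8 drops to a single bond and C8-C6 rises to a double bond. N4-C7 drops to a single bond. The ring of the reacting atoms at the saddle point is a chair. In the product `[CH2:6]=[CH:8][CH2:9][C:7](C)(C)[N:4](CC#N)[B:3](F)F`, C7 bears N4, two methyl groups and the allyl chain through C9, C6 is now the terminal alkene carbon, B3 bears only N4 and its two fluorines, and no formal charges remain. Barriers from the reactant at its lowest located minimum, in electronic energy, in the gas phase, on geometries optimised at B3LYP-D3(BJ)/def2-SVP. The barrier of this step: 8.3 kcal/mol at B3LYP-D3(BJ)/def2-SVP; 10.4 kcal/mol at B3LYP-D3(BJ)/def2-TZVP; the move, +2.1 kcal/mol. Computed alike, 192 steps of its class show a median move of +1.4 kcal/mol; eight of ten moves range from +1.0 kcal/mol to +1.9 kcal/mol: this step lies over the upper end of that span. The barrier at B3LYP-D3(BJ)/def2-TZVP of a next step computed alike is estimated by its barrier at B3LYP-D3(BJ)/def2-SVP with the class's median added, give or take 0.5 kcal/mol: for eight of ten or more of the counted steps the allowance was enough. If nothing is added, this step's barrier at B3LYP-D3(BJ)/def2-SVP is 2.1 kcal/mol off the one at B3LYP-D3(BJ)/def2-TZVP; the sum with the median is 9.7 kcal/mol, 0.7 kcal/mol the distance left: outside the allowance. The 192 steps counted include this step.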